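In `O=S(=O)(c1ccccc1)[N:7]=[N+:6]=[N-:1].CC(=O)O[CH:2]=[CH2:3]>>CC(=O)O[C@@H:2]1[N:7](S(=O)(=O)c2ccccc2)[N:6]=[N:1][CH2:3]1`, a phenylsulfonyl group sits on N7, the nitrogen at one end of the azide chain N7, N6, N1, and an acetoxy group sits on C2 of the alkene. As drawn, from left to right, this step is a 1,3-dipolar cycloaddition of an azide to an alkene.

One reactant is benzenesulfonyl azide: its sulfur carries two oxygens, the phenyl ring and N7. N6 bears a formal positive charge and N1 a formal negative one, and N1 is the free end of the chain, with no substituent. The other reactant is vinyl acetate: C2 carries one hydrogen and the ester oxygen, and C3 is a methylene end with two hydrogens. Two bonds form, N7-C2 and N1-C3, and they link the ends of the azide chain to the two alkene carbons. C2-C3 drops to a single bond, and N7-N6 drops to a single bond as well. The product as drawn has no formal charges and holds a five-membered ring of C2, N7, N6, N1 and C3, in which N1 and N6 share a double bond. C2 is a stereocentre, with hydrogen, the ester oxygen, N7 and C3 as its four different neighbours, and the product is drawn as one configuration of it.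

As its zero a barrier has the separated molecules; the geometries are those optimised in the gas phase, and a solvent model enters by single-point energies on them; barriers are told in electronic energy, at B3LYP-D3(BJ)/def2-SVP. This step has a barrier of 8.1 kcal/mol in the gas phase and one of 9.8 kcal/mol in a conductor-like polarizable continuum model of toluene, and the shift is +1.7 kcal/mol. Among the steps counted for the class, 759 in all, the median shift of the barrier is +0.9 kcal/mol; eight of ten lie between +0.4 kcal/mol and +1.6 kcal/mol; this step is one of the counted; it lies above that span. With a further step of the class in view, add 0.9 kcal/mol to its barrier in the gas phase to estimate the one in the conductor-like model of toluene; that estimate has a margin of 0.7 kcal/mol (so far does the span reach from its median); what the margin covers is the shift's spread among the counted steps, not a model's error; at 0.7 kcal/mol the margin is over half of the median's 0.9 kcal/mol: the rule says which way the barrier shifts rather than how far. This step's barrier by the rule is 8.1 kcal/mol plus 0.9 kcal/mol, which is 9.0 kcal/mol; in the conductor-like model of toluene the calculation finds 9.8 kcal/mol, and that leaves 0.8 kcal/mol, outside the margin; without the 0.9 kcal/mol of the rule the gap is 1.7 kcal/mol. On the same geometries the more reliable ωB97M-V/def2-TZVP gives this step a gas-phase barrier of 16.9 kcal/mol.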